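`[Cl:4][C:3][Cl:6].C[Si](C)(C)[C:8]#[CH:1]>>C[Si](C)(C)[C:8]1=[CH:1][C:3]1([Cl:4])[Cl:6]` `[Cl:4][C:3][Cl:6].[CH:1]#[CH:8]>>[Cl:4][C:3]1([Cl:6])[CH:1]=[CH:8]1`

The two reactions shown share their class: either one, taken from left to right as drawn, is an addition of a singlet carbene to an alkyne (a cyclopropene forms). Both reactions have the same carbene on the left-hand side: C3, bonded to Cl4 and Cl6 and to nothing else. Beside it stands an alkyne whose triple bond joins C1 and C8, with a hydrogen atom on C1. The right-hand side of each reaction is a single molecule, a cyclopropene that carries both chlorine atoms on C3. Compared with the left-hand side, it has the new bonds C3-C1 and C3-C8, and C1-C8 drops to a double bond. No bond is lost. The one group that differs stands on C8: the trimethylsilyl member has a trimethylsilyl group there, attached through its silicon atom, and the hydrogen member has a hydrogen atom. On both sides of each reaction this group is bonded directly to C8, itself an atom whose bonds change.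

The structures of reactants and products were optimised once, at B3LYP-D3(BJ)/def2-SVP, and both levels use them; the reaction energies compared are electronic ones, for the gas phase; reaction energies are ranked with their signs, the more negative being the lower, and not ranked at 1.0 kcal/mol or less apart; a reaction energy is, for both members, the difference between the separate, relaxed molecules of the two sides, left-hand side subtracted from right-hand side. At B3LYP/def2-SVP, -63.6 kcal/mol is computed as the reaction energy of the trimethylsilyl member, -66.1 kcal/mol as that of the hydrogen member: the hydrogen member is lower in reaction energy by 2.5 kcal/mol. The reaction energies at B3LYP-D3(BJ)/def2-SVP are -70.1 kcal/mol (the trimethylsilyl member) and -69.8 kcal/mol (the hydrogen member); with a difference of 0.3 kcal/mol no lower member is named. The difference, the hydrogen member's reaction energy less the trimethylsilyl member's, is itself a reaction energy: that of a formal exchange, the hydrogen member's reaction run forwards and the trimethylsilyl member's run backwards. Putting B3LYP-D3(BJ)/def2-SVP in place of B3LYP/def2-SVP shifts the trimethylsilyl member's reaction energy by -6.5 kcal/mol and the hydrogen member's by -3.7 kcal/mol; the difference reads -2.5 kcal/mol at B3LYP/def2-SVP and +0.3 kcal/mol at B3LYP-D3(BJ)/def2-SVP and so changes by 2.8 kcal/mol. From 135 reactions of this class 177 pairs were formed and counted: a pair's difference changes by a median of 0.4 kcal/mol, against 4.7 kcal/mol for a reaction energy alone, both as sizes; in eight pairs out of ten the change is 1.0 kcal/mol or less; of 55 pairs with a lower member at B3LYP/def2-SVP, that member is still the lower at B3LYP-D3(BJ)/def2-SVP in 42, the other one in 1, and the call is too close in 12; this pair was itself counted. Given a further pair from this class, take the difference as it stands at B3LYP/def2-SVP and use that value at B3LYP-D3(BJ)/def2-SVP: eight pairs out of ten stay within 1.0 kcal/mol; the lower member stays the lower in 42 of 55 pairs that can be ranked; one reaction energy alone shifts by 4.7 kcal/mol in the median, at least double the 0.4 kcal/mol of a difference; the counts compare one setting with the other and give no verdict on either level. Carried over unchanged, this pair's difference would be off by 2.8 kcal/mol, outside the 1.0 kcal/mol allowed; at B3LYP/def2-SVP the lower reaction energy belongs to the hydrogen member; at B3LYP-D3(BJ)/def2-SVP the call is too close.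

How often such an estimate holds was counted on some computed cases of the class; for further cases it may hold less often.

On the same geometries the more reliable ωB97M-V/def2-TZVP gives reaction energies of -63.7 kcal/mol for the trimethylsilyl member and -64.9 kcal/mol for the hydrogen member. By those values the hydrogen member has the lower reaction energy.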